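Question: what happens to the bonds along the path of `CC(C)[C@@:5]1(C)[CH:4]=[CH:1][O:8]1>>CC(C)/[C:5](C)=[CH:4]/[CH:1]=[O:8]`, and how high is its barrier?

Answer: O8-C5 breaks, and it is the one bond of the ring that does. Nothing forms between atoms that were apart in the reactant. O8-C1 rises to a double bond, C4-C5 rises to a double bond, and C1-C4 drops to a single bond. As drawn, from left to right, this step is a four-electron ring opening of a 2H-oxete.

The reactant holds a four-membered ring. Its ring atoms are O8, C1, C4 and C5. C5 bears a methyl group and an isopropyl group, and C1 and C4 each carry one hydrogen, on both sides of the arrow. O8 is bonded to C1 and C5 in the reactant and to C1 alone in the product. C4 stands between C1 and C5 in both structures, so the carbon chain C1, C4, C5 stays connected. The product is an open chain and an isomer of the reactant: C5 keeps its methyl and isopropyl groups and is doubly bonded to C4, and C1 is the carbon of a carbonyl group with O8 as its oxygen. The stereocentre at C5 in the reactant is gone in the product, where C5 is a doubly bonded carbon.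

Two conventions apply to every number below. The level is B3LYP-D3(BJ)/def2-SVP in the gas phase and the energies are given in electronic energy, unless something else is named; a barrier is counted from the minimum at the reactant end of the path. Bond orders are Wiberg bond orders in the IAO basis.

The atoms to look at are O8 and C5 of the ring: 2% into the stretch of the path in which the bonds change, the electronic energy at B3LYP-D3(BJ)/def2-SVP in the gas phase stands at 7.1 kcal/mol above the minimum at the reactant end of the path; O8-C5 is 1.62 Å long (bond order 0.82).

Where does the transition state lie? The transition state comes at 65% of the stretch of the path in which the bonds change. Is it placed nearer the reactant or the product? Judged by how far the bond changes have come, the transition state is central. How many stages does the path have? The path has a single stage.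

How high is the climb to the transition state? For the climb, the calculation gives a barrier in electronic energy above the minimum at the reactant end of the path at B3LYP-D3(BJ)/def2-SVP in the gas phase that comes to 23.7 kcal/mol, and beside it stands a barrier in electronic energy above the minimum at the reactant end of the path at ωB97M-V/def2-TZVP//B3LYP-D3(BJ)/def2-SVP in the gas phase that comes to 27.2 kcal/mol.

When does O8-C5 reach the middle of its change? O8-C5 reaches half of its change at 60% of the stretch of the path in which the bonds change.

O8 and C5 are again the atoms to look at: 75% into the stretch of the path in which the bonds change, the electronic energy at B3LYP-D3(BJ)/def2-SVP in the gas phase stands at 22.8 kcal/mol above the minimum at the reactant end of the path; O8-C5 is 2.16 Å long (bond order 0.30).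

The point at 75% of that stretch is not the path's end: its energy stands 49.0 kcal/mol above the minimum at the product end of the path. The step has a -26.2 kcal/mol reaction energy in electronic energy between the minima at the two ends of the path at B3LYP-D3(BJ)/def2-SVP in the gas phase.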